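Notes for later, read straight from the drawing: `COC(=O)[CH:1]=[N+:3]=[N-:7].O=[N+]([O-])[C:4]1=[CH:6]CCC1>>COC(=O)[C@@H:1]1[N:3]=[N:7][C@@H:6]2CCC[C@:4]12[N+](=O)[O-]`. C1 carries the methyl ester group and one hydrogen, and it is drawn with a double bond to N3, which has the positive formal charge. N7, the terminal nitrogen, has the negative formal charge. In the other partner, C4 carries the nitro group and C6 carries one hydrogen. C4 and C6 are joined by the double bond of a five-membered carbon ring, and three methylene groups complete that ring. So one reacting carbon of each partner carries a group with oxygen atoms on it: the ester group on C1, the nitro group on C4. The methyl group of the ester and the three methylene groups take no part in the bonds that change.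

Comparing the two sides of the drawing, two bonds form: C1-C4 and N7-C6. C1-N3 drops to a single bond, and so does C4-C6. N3 and N7 are drawn double-bonded on both sides. On the product side, C1, N3, N7, C6 and C4 make up a new five-membered ring, which shares C4-C6 with the carbon ring. C1 keeps its ester group and its hydrogen, C6 keeps its hydrogen, and C4 keeps its nitro group.

As drawn, from left to right, this step is a 1,3-dipolar cycloaddition of a diazo compound to an alkene.

Now to the path itself. Unless the sentence names something else, read every energy as electronic energy at B3LYP-D3(BJ)/def2-SVP in the gas phase and every barrier as measured from the complex of the two partners. The bond orders are of Wiberg's kind, in the IAO basis and the charges are IAO charges.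

Where does the transition state lie on the path? The transition state is reached at 44% of the stretch of the path in which the bonds change. At that saddle point, look at C1-C4 and N7-C6: once 44% of the stretch of the path in which the bonds change lies behind, the electronic energy at B3LYP-D3(BJ)/def2-SVP in the gas phase has come to 20.1 kcal/mol above the complex of the two partners; C1-C4 measures 2.26 Å (bond order 0.33), N7-C6 measures 2.08 Å (0.39). At the transition state the reacting atoms form a ring of five atoms, and the arrangement is s-cis: the oxygen of the carbonyl group on C1 stands on the same side of its bond to C1 as the double bond C1-N3.

How high is the barrier? The path's own figure is a barrier that comes to 20.1 kcal/mol in electronic energy above the complex of the two partners at B3LYP-D3(BJ)/def2-SVP in the gas phase. Beside it stands a barrier that comes to 22.8 kcal/mol in electronic energy above the complex of the two partners at ωB97M-V/def2-TZVP//B3LYP-D3(BJ)/def2-SVP in the gas phase.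

Does this transition state count as early or late? Early or late is judged here by the bond orders: on average the two forming bonds have come 37% of their way at the transition state (early under 40%, late over 60%), which makes it early; the place on the way, in per cent of the stretch, is a second measure. The path runs in one stage.

Now look at C1-C4 and N7-C6 once more: once 99% of the stretch of the path in which the bonds change lies behind, the electronic energy at B3LYP-D3(BJ)/def2-SVP in the gas phase has come to 12.8 kcal/mol below the complex of the two partners; C1-C4 measures 1.66 Å (bond order 0.89), N7-C6 measures 1.56 Å (0.94). From the point at 99% of that stretch the energy has 5.0 kcal/mol yet to fall to the minimum at the product end of the path. The calculation gives a reaction energy that comes to -17.8 kcal/mol in electronic energy between the minima at the two ends of the path at B3LYP-D3(BJ)/def2-SVP in the gas phase. With the geometries unchanged, a better level, ωB97M-V/def2-TZVP, gives this step a reaction energy of -25.1 kcal/mol.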